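`c1cc([C@@H:9]2[C@@H:4]3[CH:1]=[CH:11][C@@H:7]([CH:2]=[CH:10]3)[CH2:8]2)co1>>[cH:11]1[cH:1][cH:4][cH:10][cH:2][cH:7]1.c1cc([CH:9]=[CH2:8])co1`

`c1coc([C@H:9]2[C@H:4]3[CH:1]=[CH:11][C@H:7]([CH:2]=[CH:10]3)[CH2:8]2)n1>>[cH:11]1[cH:1][cH:4][cH:10][cH:2][cH:7]1.c1coc([CH:9]=[CH2:8])n1`

Each of the two reactions drawn here, read from left to right, is a retro-Diels-Alder loss of an alkene from a bicyclooctadiene to an arene.

The single change between the two structures is the group on C9: a 3-furyl group in the 3-furyl member and an oxazol-2-yl group in the oxazol-2-yl member. Each reactant is a bicyclooctadiene with C4 and C7 as its bridgeheads. Three bridges join these two atoms: the alkene bridge C1-C11, the alkene bridge C2-C10 and the saturated bridge C8-C9. C8 is a methylene carbon, and C9 carries one hydrogen and the varied group. In the 3-furyl member, the ring carbon bonded to C9 is one atom removed from the ring oxygen. In the oxazol-2-yl member, the ring carbon bonded to C9 stands between the ring oxygen and the ring nitrogen. In both reactions C4-C9 and C7-C8 break, and no new bond forms between separate atoms. C8-C9 rises to a double bond. The varied group thus sits directly on C9, an atom of the breaking bond C4-C9, and one atom away from C7-C8. The atoms C4, C1, C11, C7, C2 and C10 make up the benzene ring of one product. C8 and C9 leave as the alkene, with C8 as its methylene end and the varied group on C9: a vinylfuran from the 3-furyl member and a vinyloxazole from the oxazol-2-yl member.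

No structure is optimised anew for the other kind of energy: geometries and harmonic frequencies are those of B3LYP-D3(BJ)/def2-SVP; no lower barrier is named where the two lie within 1.0 kcal/mol; the numbers compared are barriers at B3LYP-D3(BJ)/def2-SVP in the gas phase; both members' barriers are counted from the reactant at its lowest located minimum; the zero-point-corrected energy is the electronic energy plus the zero-point energy of the harmonic vibrations.

In electronic energy one finds a barrier of 25.0 kcal/mol for the 3-furyl member and of 23.2 kcal/mol for the oxazol-2-yl member: the two lie 1.8 kcal/mol apart, and the oxazol-2-yl member has the lower barrier.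

The barriers in the zero-point-corrected energy are 22.4 kcal/mol for the 3-furyl member and 20.8 kcal/mol for the oxazol-2-yl member: the oxazol-2-yl member has the lower barrier, by 1.6 kcal/mol.

From electronic energy to the zero-point-corrected energy the 3-furyl member's barrier moves by -2.6 kcal/mol and the oxazol-2-yl member's by -2.4 kcal/mol; the gap between the two, counted as the oxazol-2-yl member's barrier less the 3-furyl member's, changes from -1.8 kcal/mol to -1.6 kcal/mol, by 0.2 kcal/mol.

Across 130 counted pairs of 110 reactions in this class, by size, the median move is 2.6 kcal/mol for a barrier and 0.1 kcal/mol for a gap, and eight gaps of ten move by 0.3 kcal/mol or less; where the gap is called in electronic energy, in 61 pairs, the order holds in the zero-point-corrected energy in 61, turns in none and is too close to call in none; this pair is among those counted.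

Where a further pair of the class comes in, the gap in the zero-point-corrected energy is estimated as the gap in electronic energy, plus or minus 0.3 kcal/mol in eight cases of ten; a single barrier is another matter: its median move, 2.6 kcal/mol, is at least twice the gap's, 0.1 kcal/mol; the 0.3 kcal/mol comes from the spread of the gaps' moves and says nothing of the error of the harmonic treatment.

This pair's own move of the gap, 0.2 kcal/mol, lies within the 0.3 kcal/mol that covers eight cases of ten; the order of the two holds, with the oxazol-2-yl member the lower in electronic energy as in the zero-point-corrected energy.

How often such an estimate holds was counted on some computed cases of the class; for further cases it may hold less often.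

With the geometries unchanged, a better level, ωB97M-V/def2-TZVP, gives electronic barriers of 33.0 kcal/mol for the 3-furyl member and 31.7 kcal/mol for the oxazol-2-yl member.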